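In `n1n[c:7](ccc1-c1ccc(cc1)-n1cnc2c1CCCC2)[O-:8].[CH3:5][Br:1]>>[CH3:5][O:8][c:7]1ccc(-c2ccc(-n3cnc4c3CCCC4)cc2)nn1.[Br-:1]` the bonds to make and break are plain: O8-C5 forms and C5-Br1 breaks. O8 carries the negative charge in the substrate and is bonded to C7 of the ring with the two adjacent nitrogens. C5 is the methyl carbon of the bromomethane, and in the products Br1 is bromide. The benzene ring and the fused imidazole unit at the other end of the substrate take part in neither drawn change. The drawing shows a substitution of halide by an aryloxide. How high is the barrier for this step? In which kind of energy is it quoted, and from which zero is it counted? What happens to the figure when either choice changes?

For the numbers here, the measure is gas-phase electronic energy, from the separated molecules, except where stated. A neural network potential named OrbMol v2 gave both geometries and energies. The calculation gives the step a 3.6 kcal/mol barrier in electronic energy above the separated molecules. One initial conformer stands behind the barrier.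

Now the kind of energy, going from bare electronic energy to free energy. The treatment of low modes after Grimme places each vibration's entropy between that of a harmonic oscillator and that of a free rotor, the softer the vibration the closer to the rotor, while zero-point energy and enthalpy stay harmonic. In free energy (298 K and 1 atm, low modes treated after Grimme), the barrier from the separated molecules stands 11.9 kcal/mol above its value in electronic energy. In the computed free energy this step has a 15.5 kcal/mol barrier in free energy above the isolated molecules.

From where is the barrier counted? The substrate and the bromomethane can be taken apart from each other, or as a pair held together, and that pair offers a second zero. For the pair, this step shows a 14.2 kcal/mol barrier in electronic energy above the two partners' complex. The electronic barrier is 10.6 kcal/mol higher from the complex of both partners than from the separated molecules. The free-energy counterpart is a 15.8 kcal/mol barrier in free energy above the complex of the two partners. The potential approximates ωB97M-V in def2-TZVPD.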